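`[CH:8]#[N+:5][CH2-:1].FC(F)(F)c1cccc(C[C:3]#[CH:2])c1`

I start with what the structures carry. In the nitrile ylide, C8 bears one hydrogen and is triply bonded to N5, which has the formal positive charge. C1 is a methylene end with the formal negative charge. In the alkyne, C2 is the terminal carbon with its hydrogen. C3 bears a methylene group, and that methylene links to a benzene ring with a trifluoromethyl group in the meta position. I write the step out: `[CH:8]#[N+:5][CH2-:1].FC(F)(F)c1cccc(C[C:3]#[CH:2])c1>>FC(F)(F)c1cccc(C[C:3]2=[CH:2][CH2:1][N:5]=[CH:8]2)c1`.

As drawn, from left to right, this step is a 1,3-dipolar cycloaddition of a nitrile ylide to an alkyne.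

Now I read the bonds. C8-C3 forms. C1-C2 forms. So a five-membered ring closes through C3, C2, C1, N5 and C8. The C3-C2 triple bond of the alkyne stands as a double bond in the product, and so does the C8-N5 triple bond of the nitrile ylide. The benzene ring stays outside the new ring.

The saddle point and the minima on both sides were optimised at B3LYP-D3(BJ)/def2-SVP. Every other level is a single point on those structures. How high is the barrier at each level? What does the reaction energy come to at each? How far does each barrier stand from the one at the geometry's own level?

Unless something else is named, barriers are counted from the separated molecules and given in electronic energy, in the gas phase, at B3LYP-D3(BJ)/def2-SVP. The geometry's own level yields a barrier that comes to 5.7 kcal/mol in electronic energy above the separated molecules at B3LYP-D3(BJ)/def2-SVP in the gas phase. I go through the single points one by one. The opening entry is a barrier that comes to 9.0 kcal/mol in electronic energy above the separated molecules at M06-2X/def2-TZVP//B3LYP-D3(BJ)/def2-SVP in the gas phase. Next stands a barrier that comes to 6.2 kcal/mol in electronic energy above the separated molecules at PBE0-D3(BJ)/def2-TZVP//B3LYP-D3(BJ)/def2-SVP in the gas phase. Then comes a barrier that comes to 8.6 kcal/mol in electronic energy above the separated molecules at ωB97X-D/6-311+G(d,p)//B3LYP-D3(BJ)/def2-SVP in the gas phase. The closing entry is a barrier that comes to 9.9 kcal/mol in electronic energy above the separated molecules at ωB97X-D/def2-TZVP//B3LYP-D3(BJ)/def2-SVP in the gas phase.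

Now the other end of the step, the product against the separated reactants. I begin again at the geometry's own level, with a -92.8 kcal/mol reaction energy in electronic energy between the separate, relaxed molecules of the two sides at B3LYP-D3(BJ)/def2-SVP in the gas phase. The single points follow in the same order, and I note a -90.6 kcal/mol reaction energy in electronic energy between the separate, relaxed molecules of the two sides at M06-2X/def2-TZVP//B3LYP-D3(BJ)/def2-SVP in the gas phase. Next I write down a -99.5 kcal/mol reaction energy in electronic energy between the separate, relaxed molecules of the two sides at PBE0-D3(BJ)/def2-TZVP//B3LYP-D3(BJ)/def2-SVP in the gas phase. Then I have a -97.0 kcal/mol reaction energy in electronic energy between the separate, relaxed molecules of the two sides at ωB97X-D/6-311+G(d,p)//B3LYP-D3(BJ)/def2-SVP in the gas phase. I close this list with a -95.2 kcal/mol reaction energy in electronic energy between the separate, relaxed molecules of the two sides at ωB97X-D/def2-TZVP//B3LYP-D3(BJ)/def2-SVP in the gas phase.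

Back to the barriers, each set beside the geometry's own level, in the same order. Set against B3LYP-D3(BJ)/def2-SVP, M06-2X/def2-TZVP//B3LYP-D3(BJ)/def2-SVP raises the barrier, counted from the separated molecules, by 3.3 kcal/mol; both barriers are in electronic energy in the gas phase. I take the next one. Set against B3LYP-D3(BJ)/def2-SVP, PBE0-D3(BJ)/def2-TZVP//B3LYP-D3(BJ)/def2-SVP moves the barrier, counted from the separated molecules, by 0.5 kcal/mol: the two values count as about the same; both barriers are in electronic energy in the gas phase. On to the third. Set against B3LYP-D3(BJ)/def2-SVP, ωB97X-D/6-311+G(d,p)//B3LYP-D3(BJ)/def2-SVP raises the barrier, counted from the separated molecules, by 2.9 kcal/mol; both barriers are in electronic energy in the gas phase. One remains. Set against B3LYP-D3(BJ)/def2-SVP, ωB97X-D/def2-TZVP//B3LYP-D3(BJ)/def2-SVP raises the barrier, counted from the separated molecules, by 4.2 kcal/mol; both barriers are in electronic energy in the gas phase.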